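`C1CC1[C:5]([CH:6]=[CH2:2])=[CH2:8].O=[N+]([O-])[CH:3]=[CH2:9]`

Let us start with what stays put. In both reactions the partner is `[CH2:9]=[CH:3][N+](=O)[O-]`, with the nitro group on C3, and its C3-C9 bond drops to a single bond. The diene has the same four carbons in both, running C2, C6, C5, C8. Two bonds form, C2-C3 and C8-C9, and a six-membered ring closes. Along the diene, C2-C6 drops to a single bond, C5-C8 drops to a single bond, and C6-C5 rises to a double bond.

What we change is the one group on C5: cyclopropyl in the diene `[CH2:2]=[CH:6][C:5](=[CH2:8])C1CC1`, acetoxy in the diene `[CH2:2]=[CH:6][C:5](=[CH2:8])OC(C)=O`. C5 is an inner carbon of the diene. The group therefore stands next to C8, an atom that gains a new bond, and two bonds away from C2, the other such atom on the diene.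

So we have some questions on the board. Does the swap touch the barrier? Does it touch the two new bonds alike, or the bond at C8 on its own? And where does each step end?

We need an energy convention now: the level is ωB97M-V/def2-TZVP//B3LYP-D3(BJ)/def2-SVP in the gas phase and the energies are given in electronic energy, unless something else is named; a barrier is counted from the separated molecules. For the swap of the group, from the cyclopropyl member to the acetoxy member the barrier in electronic energy above the separated molecules at ωB97M-V/def2-TZVP//B3LYP-D3(BJ)/def2-SVP in the gas phase goes down by 1.6 kcal/mol, from 14.3 kcal/mol to 12.7 kcal/mol.

Now we turn to the two transition states, and here by bond order is meant the Wiberg bond order in the IAO basis, by charge the IAO charge, at B3LYP-D3(BJ)/def2-SVP. In each, the reacting atoms form a ring of six atoms, and each is exo. The group's neighbour is C8, so we take C8-C9 and set C2-C3 beside it. How do these two bonds stand with cyclopropyl on C5? The calculation finds that at the transition state of the cyclopropyl member, C2-C3 is less advanced than C8-C9. And with acetoxy on C5? Here, at the transition state of the acetoxy member, C2-C3 is less advanced than C8-C9.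

Where on the path do these structures lie? In the calculation, the transition state is early in both members. How evenly do the two new bonds grow? On that count, the synchronicity at the transition state of the acetoxy member, 0.76, is larger than that at the transition state of the cyclopropyl member, 0.66. What about the overall progress of the new bonds, and the charges on C2, C8, C3 and C9? Across these, the two members are about the same in the mean share of their change in bond order that the two forming bonds have made, the charge on C2, the charge on C8, the charge on C3 and the charge on C9, all at the transition state.

Now we follow each path down to its ring. At the end of the step, the reaction energy in electronic energy between the separate, relaxed molecules of the two sides at ωB97M-V/def2-TZVP//B3LYP-D3(BJ)/def2-SVP in the gas phase for the acetoxy member, -53.3 kcal/mol, is lower than that for the cyclopropyl member, -52.0 kcal/mol.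

And what do the two barriers look like at the level used for the geometries? There, the barrier in electronic energy above the separated molecules at B3LYP-D3(BJ)/def2-SVP in the gas phase for the cyclopropyl member, 6.6 kcal/mol, and that for the acetoxy member, 6.2 kcal/mol, are about the same.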